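Start with what sits on the page. The alkene `[CH2:9]=[C:2](Cl)C(=O)OC` carries the chlorine and the ester group on C2, and C9 is a bare methylene end. The oxidant `C[C:3](=[O:7])[O:4][OH:8]` has a methyl group on C3, and `O=C(OO)C(F)(F)F` has a trifluoromethyl group in that place. That is the one change, and the alkene is the same in both members. Drawn out for the methyl member, the reaction is `COC(=O)[C:2](Cl)=[CH2:9].C[C:3](=[O:7])[O:4][OH:8]>>COC(=O)[C@:2]1(Cl)[CH2:9][O:8]1.C[C:3]([OH:7])=[O:4]`. C9-O8 and C2-O8 form, H8-O7 forms, and O8-H8 and O8-O4 break. The varied group stands on C3, an atom that keeps its neighbours. C3 is joined to O4 and O7: O4-C3 rises to a double bond and C3-O7 drops to a single bond, as does C2-C9 in the alkene.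

From these structures one would expect the alkene to be the same poor partner in both members, and one would expect any difference to come from the oxidant. The forecaster reasoned that the trifluoromethyl group would pull electron density out of the acyl part and would weaken the oxygen-oxygen bond. The forecaster reasoned that the departing fragment would then accept the negative charge on O4 better. The forecaster concluded that the trifluoromethyl member should have the lower barrier. It also guessed a size for the gap between the two barriers.

Here energies are given in electronic energy at ωB97M-V/def2-TZVP//B3LYP-D3(BJ)/def2-SVP in the gas phase, unless something else is named, and a barrier is counted from the separated molecules. The blind forecast that the trifluoromethyl member would have the lower barrier holds: the barrier in electronic energy above the separated molecules at ωB97M-V/def2-TZVP//B3LYP-D3(BJ)/def2-SVP in the gas phase for the trifluoromethyl member, 23.5 kcal/mol, is lower than that for the methyl member, 29.4 kcal/mol. As for the size of the gap, the blind forecast of 5.0 kcal/mol for the gap by which the trifluoromethyl member would lie below the other, both barriers taken in electronic energy above the separated molecules at ωB97M-V/def2-TZVP//B3LYP-D3(BJ)/def2-SVP in the gas phase, came out 0.9 kcal/mol too small, which counts as a hit. From one member to the other, the barrier in electronic energy above the separated molecules at ωB97M-V/def2-TZVP//B3LYP-D3(BJ)/def2-SVP in the gas phase of the methyl member lies 5.9 kcal/mol above that of the trifluoromethyl member. For comparison, the barrier in electronic energy above the separated molecules at B3LYP-D3(BJ)/def2-SVP in the gas phase for the trifluoromethyl member, 11.0 kcal/mol, is lower than that for the methyl member, 15.9 kcal/mol.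

Now the transition states, where by bond order is meant the Wiberg bond order in the IAO basis, by charge the IAO charge, at B3LYP-D3(BJ)/def2-SVP. The transition state is early in both members. C3 carries O4 and O7, and the bonds at these two oxygens are the place to start. The optimised structures have C9-O8 at 1.82 Å and C2-O8 at 2.31 Å and H8-O7 at 1.64 Å and O8-H8 at 1.01 Å and O8-O4 at 1.81 Å at the transition state of the methyl member, against C9-O8 at 1.89 Å and C2-O8 at 2.31 Å and H8-O7 at 1.74 Å and O8-H8 at 1.00 Å and O8-O4 at 1.81 Å at the transition state of the trifluoromethyl member. The two members are about the same in the C2-O8 distance, the O8-H8 distance, the O8-O4 distance, the charge on C9, the charge on O8, the charge on H8 and the charge on O4, all at the transition state.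

Next is the new bond at O7. H8-O7 at the transition state of the trifluoromethyl member, 1.74 Å, is longer than that bond at the transition state of the methyl member, 1.64 Å. Then the oxygen that takes up H8. The charge on O7 at the transition state of the trifluoromethyl member, -0.46 e, is more positive than that at the transition state of the methyl member, -0.49 e.

Now the alkene end. C9-O8 at the transition state of the methyl member, 1.82 Å, is shorter than that bond at the transition state of the trifluoromethyl member, 1.89 Å. C9-O8 is further along than C2-O8 at the transition state of the methyl member, and at the transition state of the trifluoromethyl member, C9-O8 is further along than C2-O8. Setting the alkene against the oxidant, at the transition state of the methyl member, C9-O8 and O8-O4 are about equally far along, and at the transition state of the trifluoromethyl member, O8-O4 and C9-O8 are about equally far along. C2-O8 and H8-O7 are about equally far along at the transition state of the methyl member, and C2-O8 and H8-O7 are about equally far along at the transition state of the trifluoromethyl member.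

The products come next. The reaction energy in electronic energy between the separate, relaxed molecules of the two sides at ωB97M-V/def2-TZVP//B3LYP-D3(BJ)/def2-SVP in the gas phase for the methyl member, -46.6 kcal/mol, is higher than that for the trifluoromethyl member, -50.0 kcal/mol.

And the bond lengths at the transition state, do they go along with the barrier in this pair?

In this pair the lower barrier in electronic energy above the separated molecules at ωB97M-V/def2-TZVP//B3LYP-D3(BJ)/def2-SVP in the gas phase goes with the longer H8-O7 distance at the transition state.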